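`C[CH2:2][C@@H:3]1[C@@H]2C[C@@H]2[O:8]1`

Bonds to sort out: C2-H3, C3-H3, C2-C3 and C3-O8, in this reaction as drawn: `C[CH2:2][C@@H:3]1[C@@H]2C[C@@H]2[O:8]1>>C1[C@@H]2[C@H]1[O+:8]=[C-:3]2.C[CH3:2]`. A carbon-hydrogen bond forms, a carbon-carbon bond breaks, a carbon-hydrogen bond breaks and a carbon-oxygen single bond becomes a double bond: this pattern the step shares with the other members of its class, steps that start from one molecule, all from two public data sets, all recomputed at one level. In the steps of one class the same bonds change and the same ones share an atom; the members have at most 10 non-hydrogen atoms.

The reactant is one bicyclic molecule with five ring atoms, one oxygen and four carbons: a four-membered ring holding C3 and O8, fused through a shared carbon-carbon bond to a three-membered all-carbon ring. C3 is the ring carbon next to O8, and it has four bonds: to O8, to one carbon of the shared bond, to H3, and to C2 of an ethyl group. O8 is bonded to C3 and to the other carbon of the shared bond. C2 is the methylene carbon of that ethyl group; it bears two hydrogens and a methyl group. C2-C3 breaks, C3-H3 breaks, and C2-H3 forms, which makes the second product, ethane, with C2 now a methyl carbon. C3-O8 rises to a double bond. In the bicyclic product C3 bears no hydrogen and no ethyl group: its bonds go to O8 and to one ring carbon, and it is drawn with a formal negative charge, O8 with a formal positive one.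

The two barriers are taken from the minimum at the reactant end of the path; one level serves throughout, B3LYP-D3(BJ)/def2-SVP in the gas phase, for geometries and harmonic frequencies too; in this class one molecule passes through the saddle point. A barrier with zero-point energy is the electronic barrier plus the change in the energy that vibrations retain at absolute zero. This step's barrier: 86.2 kcal/mol in electronic energy, 81.1 kcal/mol with zero-point energy; the correction is -5.1 kcal/mol. 199 steps counted for the class: a median correction of -4.3 kcal/mol, four in five between -5.3 kcal/mol and -3.2 kcal/mol; this step's correction lies inside that range. With 4.3 kcal/mol taken off, the electronic barrier met the barrier with zero-point energy within 1.1 kcal/mol in at least four of five counted steps; the same serves for a further step of the class. 86.2 kcal/mol less 4.3 kcal/mol leaves 81.9 kcal/mol; computed: 81.1 kcal/mol; the gap, 0.8 kcal/mol, lies inside the margin.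

How often such an estimate holds was counted on some computed cases of the class; for further cases it may hold less often.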